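`C/[CH:2]=[N+:3](/C)[O-:4].N#C[C:9](C#N)=[CH2:5]`

Methyl groups stand on C2 and on N3 of one molecule, and two cyano groups stand on C9 of the other, in the reaction `C/[CH:2]=[N+:3](/C)[O-:4].N#C[C:9](C#N)=[CH2:5]>>C[C@H:2]1[N:3](C)[O:4][C:9](C#N)(C#N)[CH2:5]1`. As drawn, from left to right, this step is a 1,3-dipolar cycloaddition of a nitrone to an alkene. The nitrone `C/[CH:2]=[N+:3](/C)[O-:4]` holds a chain of three reacting atoms: C2, N3 and O4. C2 carries one hydrogen and a methyl group and is doubly bonded to N3. N3 carries the other methyl group and a formal positive charge. O4, singly bonded to N3, carries a formal negative charge, and the nitrone is neutral overall. The alkene `N#C[C:9](C#N)=[CH2:5]` has its double bond between C5 and C9. C5 is a methylene end with two hydrogens, and C9 carries both cyano groups and no hydrogen. The two ends of the nitrone chain, C2 and O4, are the atoms that bond to the alkene. As drawn, C2 bonds to the methylene end C5, and O4 bonds to C9, the carbon with the cyano groups. Two bonds form, C2-C5 and O4-C9. C2-N3 drops to a single bond, and C5-C9 drops to a single bond. The methyl and cyano groups keep their own bonds as drawn. Every atom of both molecules stands in the one product, `C[C@H:2]1[N:3](C)[O:4][C:9](C#N)(C#N)[CH2:5]1`. New in it is a five-membered ring of C2, N3, O4, C9 and C5. N3 and O4 bear no formal charge there, C2 is a stereocentre, and C9 now bears O4 beside its two cyano groups. Barriers from the complex of the two partners, in electronic energy, in the gas phase, on geometries optimised at B3LYP-D3(BJ)/def2-SVP. Counted from the separated molecules this step's barrier at B3LYP-D3(BJ)/def2-SVP is negative, -0.8 kcal/mol: the two first bind to a complex 9.0 kcal/mol below them, and the saddle point still lies below where they started; so the barriers here count from that complex. The depth of the complex is no sharp number here: in a double-zeta basis close partners borrow each other's basis functions, and that lowers both the complex and the transition state by a few kcal/mol against the separated molecules. This step's barrier reads 8.2 kcal/mol at B3LYP-D3(BJ)/def2-SVP and 12.6 kcal/mol at ωB97M-V/def2-TZVP, a move by +4.4 kcal/mol. Its class, 386 steps computed alike, has a median of +2.8 kcal/mol for that change, with eight of ten from +1.4 kcal/mol to +4.1 kcal/mol: this step lies over the upper end of that span. In eight of ten or more of these steps the class's median, added to the barrier at B3LYP-D3(BJ)/def2-SVP, gave the barrier at ωB97M-V/def2-TZVP to within 1.4 kcal/mol: on a next step of the class computed alike allow for that much. For this step the sum did not come within the allowance: 11.0 kcal/mol, 1.6 kcal/mol from its barrier at ωB97M-V/def2-TZVP; without the median added the miss is 4.4 kcal/mol; this step is one of the 386 steps counted.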